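From `CO/[CH:6]=[CH:1]/[CH:7]=[CH:2]/C.N#C[C:3]#[C:8]C#N>>CO[C@@H:6]1[CH:1]=[CH:7][C@H:2](C)[C:3](C#N)=[C:8]1C#N`, the bonds to make are C2-C3 and C6-C8, and no bond is drawn as breaking outright.

The step drawn here, read from left to right, is a Diels-Alder reaction with an alkyne as the dienophile.

The diene `C/[CH:2]=[CH:7]/[CH:1]=[CH:6]/OC` is an open chain running C6, C1, C7, C2, with double bonds at C1-C6 and C2-C7, both drawn trans. C6 bears a methoxy group and a hydrogen; C2 bears a methyl group and a hydrogen. The alkyne `N#C[C:3]#[C:8]C#N` is dicyanoacetylene: C3 and C8 share a triple bond, and each bears a cyano group. C1-C6 drops to a single bond, C2-C7 drops to a single bond, C7-C1 rises to a double bond, and C3-C8 drops to a double bond. At the saddle point the reacting atoms form a ring of six atoms.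

New in the product `CO[C@@H:6]1[CH:1]=[CH:7][C@H:2](C)[C:3](C#N)=[C:8]1C#N` is a six-membered carbon ring. C6 and C2 are now stereocentres as drawn, each with a new carbon neighbour, and C3 and C8 are now alkene carbons.

Harmonic frequencies, geometries and energies all come from B3LYP-D3(BJ)/def2-SVP, gas phase; both barriers are heights above the separated molecules; throughout this class two molecules meet at the saddle point. No vibration is ever at rest; what all of them keep at absolute zero is the zero-point energy, and its change enters the barrier. This step's barrier goes from 6.2 kcal/mol in electronic energy to 7.3 kcal/mol with zero-point energy: by +1.1 kcal/mol. Among 377 steps of this class the correction runs from +0.8 kcal/mol to +1.5 kcal/mol in four cases of five, with +1.1 kcal/mol as its median; the step told here lies inside that range. The rule to carry over: electronic barrier plus 1.1 kcal/mol gives the barrier with zero-point energy, within 0.4 kcal/mol for at least four in five counted steps. For this step the sum is 7.3 kcal/mol, the computed barrier 7.3 kcal/mol: a gap of 0.0 kcal/mol, inside the margin.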